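To the forecaster the step was a fragmentation in which a methoxy oxygen should shift from one carbon to another while a carbon-carbon bond gives way. The reactant is `[H]/N=[CH:9]\[CH2:1]/[C:4](=N/[H])[O:2]C`, and the products are `N=[C:4]=[CH2:1]` and `[H]/N=[CH:9]\[O:2]C`. Read off the drawn structures, C9-O2 forms, C1-C9 breaks and C4-O2 breaks. The reacting atoms O2, C4, C1 and C9 make up a ring of four atoms at the transition state.

The forecaster reasoned that both fragments would be stabilised. It reasoned that one fragment would acquire cumulated double bonds, and that in the other an oxygen lone pair would donate into the imine. The forecaster thought that the two imino nitrogens would assist the redistribution of charge, and it reasoned that this help should bring the barrier below that of a bare hydrocarbon analogue. The forecaster held that a four-membered arrangement would nevertheless be costly, and that three bonds changing at once with charge separation should keep the barrier high. For the geometry, the forecaster pictured the breaking carbon-oxygen bond as stretched beyond a single bond but still holding, and it expected the forming carbon-oxygen bond to be of like length. The forecaster concluded that bond making and bond breaking would be about equally advanced, so it expected a central transition state.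

The geometry at the saddle point comes before any energy. The calculation gives 1.65 Å for C9-O2 and 1.70 Å for C1-C9 and 2.08 Å for C4-O2 at the transition state. A word on definitions is needed for what comes next: the charges are IAO charges and the bond orders are of Wiberg's kind, in the IAO basis, at B3LYP-D3(BJ)/def2-SVP on the data set's geometries. For the two breaking bonds, the bond order of C4-O2 at the transition state, 0.25, is smaller than that of C1-C9, 0.70. The forming bond shows a bond order of 0.59 for C9-O2 at the transition state, and the remaining ring bond shows a bond order of 1.21 for C1-C4. On how far each bond has come: C4-O2 has made 77% of its change in bond order, C9-O2 has made 56% of its change in bond order, and C1-C9 has made 29% of its change in bond order. Averaged, the three forming and breaking bonds have made 54% of their change in bond order on average, and the calculation gives a synchronicity of 0.77 at the transition state. The charges on the ring atoms describe the same picture: the calculation gives a charge of -0.48 e on O2 at the transition state and a charge of 0.37 e on C4. On the carbon side it gives a charge of -0.36 e on C1 and a charge of 0.18 e on C9.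

The question of height needs a convention: what follows is electronic energy at B3LYP-D3/TZVP in the gas phase wherever nothing else is named, with each barrier counted from the reactant as the data set optimised it on its own. The energies are the RGD1 data set's own, at B3LYP-D3/TZVP; the set assigned the saddle point to this reaction with a trained classifier and reports no path followed from it at a DFT level; bond orders and charges are ours, at B3LYP-D3(BJ)/def2-SVP on the data set's geometries. What is shown, then, is a saddle point and two sides, each as a still picture. The calculation gives a 76.7 kcal/mol barrier in electronic energy at B3LYP-D3/TZVP in the gas phase (above the reactant as the data set optimised it on its own). For the balance between the two sides it gives a reaction energy of 26.4 kcal/mol in electronic energy at B3LYP-D3/TZVP in the gas phase (between the molecules of the two sides, each as the data set optimised it on its own). For the back reaction, in which the two products recombine, it gives a reverse barrier of 50.4 kcal/mol in electronic energy at B3LYP-D3/TZVP in the gas phase (above the separate products, each as the data set optimised it on its own).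

The guesses can now be taken one at a time. On the height: the blind forecast of 44.0 kcal/mol for the barrier in electronic energy at B3LYP-D3/TZVP in the gas phase (above the reactant as the data set optimised it on its own) came out 32.7 kcal/mol too low. On the forming carbon-oxygen bond: the blind forecast of 1.98 Å for C9-O2 at the transition state came out 0.33 Å too long. On the breaking carbon-oxygen bond: the forecast of 1.90 Å for C4-O2 came out 0.18 Å too short. On the position of the saddle point: the blind forecast that the transition state would be central holds: the saddle point is central.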